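The forecaster thought first of the diazo compound adding across the ring double bond when shown `[CH2:2]=[N+:8]=[N-:1].CC(C)[C:6]1=[CH:5]CCC1>>CC(C)[C@:6]12CCC[C@H:5]1[CH2:2][N:8]=[N:1]2`. The step drawn here, read from left to right, is a 1,3-dipolar cycloaddition of a diazo compound to an alkene. Partner A is `[CH2:2]=[N+:8]=[N-:1]`, which bears N1, C2 and N8, and partner B is `CC(C)[C:6]1=[CH:5]CCC1`, which bears C5 and C6.

What can be read off the drawing alone? C2, the methylene end of partner A, bonds to C5, which carries one hydrogen. N1, the terminal nitrogen, bonds to C6, which carries the isopropyl group. Two bonds form, C2-C5 and N1-C6. The drawn C5-C6 double bond drops to a single bond, and the drawn C2-N8 double bond does the same. The product is two five-membered rings sharing C5-C6.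

What could someone with only these drawings say about the height of the barrier, the forming bonds and the look of the transition state? The forecaster reasoned that an alkene with three alkyl substituents would be electron-rich and hard to approach. It reasoned that both features should work against a nucleophilic dipole. The forecaster argued that two molecules merging into one should add an entropy cost to the free energy. It concluded that the barrier would exceed that of a simple unsubstituted alkene. The forecaster thought the isopropyl group on C6 would act through its size and would hinder close approach there. It expected N1-C6 to remain the longer of the two forming bonds at the transition state. The forecaster pictured both bonds still stretched past their final lengths and the ring only partly pyramidalized. It concluded that the transition state would be central.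

What has to be settled before any height means anything? The terms of the comparison: here the level is ωB97M-V/def2-TZVP//B3LYP-D3(BJ)/def2-SVP in the gas phase, energies are told in free energy (low modes after Grimme, 1 M) and a barrier is measured from the separated molecules, save where something else is named. Is there one saddle point joining the two sides? The calculation locates one with a single imaginary frequency of 464i cm-1, and along the path the bonds change in one stage. What does the whole step release? Between its two sides lies a reaction energy that comes to -25.0 kcal/mol in free energy (low modes after Grimme, 1 M) between the separate, relaxed molecules of the two sides at ωB97M-V/def2-TZVP//B3LYP-D3(BJ)/def2-SVP in the gas phase. And how high is the pass on the way? Reaching the saddle point takes a barrier of 30.2 kcal/mol in free energy (low modes after Grimme, 1 M) above the separated molecules at ωB97M-V/def2-TZVP//B3LYP-D3(BJ)/def2-SVP in the gas phase. The blind forecast of 31.0 kcal/mol for the barrier in free energy (low modes after Grimme, 1 M) above the separated molecules at ωB97M-V/def2-TZVP//B3LYP-D3(BJ)/def2-SVP in the gas phase came out 0.8 kcal/mol too high, which counts as a hit.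

Next comes the geometry of that saddle point, one forming bond at a time. The optimised structure has C2-C5 measuring 2.25 Å at the transition state. The forecast of 2.22 Å for C2-C5 came out 0.03 Å too short, which counts as a hit. Now the bond to nitrogen. The same structure has N1-C6 measuring 2.36 Å. The forecast of 2.50 Å for N1-C6 came out 0.14 Å too long, which counts as a hit.

A distance means little to a sceptic until the finished bond stands beside it. The path ends with C2-C5 measuring 1.54 Å at the product end of the path and N1-C6 measuring 1.50 Å.

Lengths say where the atoms are, but how far have the bonds changed? The bond orders are of Wiberg's kind, in the IAO basis and the charges are IAO charges, at B3LYP-D3(BJ)/def2-SVP. At the saddle point the calculation assigns C2-C5 with a bond order of 0.34 at the transition state and N1-C6 with a bond order of 0.26. Beside them stand C2-N8 with a bond order of 1.31, C5-C6 with a bond order of 1.54 and N8-N1 with a bond order of 2.27. Set against the whole path, C2-C5 has made 34% of its change in bond order, and N1-C6 has made 27% of its change in bond order. The two forming bonds have made 31% of their change in bond order on average. The motion across the saddle point offers a separate view: C2-C5 makes up 67% of the stretching of the two forming bonds in the imaginary mode, and N1-C6 makes up 33% of the stretching of the two forming bonds in the imaginary mode.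

As for the position of the saddle point along the path, the blind forecast that the transition state would be central does not hold: the transition state is early.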